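On seeing the two structures, the forecaster thought of a dipole adding across a double bond to close a ring. One partner is a diazo compound with a tert-butyl group on its carbon, `CC(C)(C)[CH:5]=[N+:2]=[N-:6]`; the other is a vinyl sulfide, `[CH2:1]=[CH:3]SC`. The product `CS[C@H:3]1[CH2:1][C@@H:5](C(C)(C)C)[N:2]=[N:6]1` is a five-membered ring that contains two nitrogens joined by a double bond. To get there, C5-C1 forms between the diazo carbon and the methylene end of the alkene. N6-C3 forms between the outer nitrogen and the carbon that carries the methylthio group.

The forecaster reasoned that the tert-butyl group on the diazo carbon would push the incoming alkene away and make the climb harder. It reasoned that the sulfur lone pair would make the alkene a poor taker of electrons, so that the main orbital interaction should be weakened. The barrier was therefore expected to be moderately high for a ring closure of this kind. For the geometry, the forecaster argued that the carbon-carbon contact should have good overlap and should be the tighter of the two at the saddle point. The forecaster thought that the sulfur could steady some positive charge on its carbon, so that the nitrogen-carbon contact should stay more open. The forecaster judged that both contacts would still be stretched and that the transition state would be central.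

Now to what the calculation finds. For the naming, partner A is `CC(C)(C)[CH:5]=[N+:2]=[N-:6]`, which bears N2, C5 and N6, and partner B is `[CH2:1]=[CH:3]SC`, which bears C1 and C3. The reacting atoms form a ring of five atoms at the saddle point, and along the path the bonds change in one stage.

The geometry comes before any energy. The optimised saddle point has a C5-C1 distance of 2.20 Å at the transition state. The forecast of 2.20 Å for C5-C1 came out exactly right, which counts as a hit. At the end of the path this contact has settled to a C5-C1 distance of 1.54 Å at the product end of the path. The other new contact shows an N6-C3 distance of 2.37 Å at the transition state. For this second length, the forecast of 2.45 Å for N6-C3 came out 0.08 Å too long, which counts as a hit. In the finished ring it comes to an N6-C3 distance of 1.49 Å at the product end of the path.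

Next is the cost of reaching that geometry. A word on conventions: barriers are counted from the complex of the two partners; unless something else is named they are given in electronic energy, in the gas phase, at ωB97M-V/def2-TZVP//B3LYP-D3(BJ)/def2-SVP. Splitting the climb into parts tells a bench chemist where the effort goes: the 17.7 kcal/mol of electronic energy to distort partner A, the 6.5 kcal/mol of electronic energy to distort partner B and the electronic interaction energy of -16.4 kcal/mol between them add up to the barrier of 7.8 kcal/mol in electronic energy above the separated molecules at B3LYP-D3(BJ)/def2-SVP in the gas phase. Between the two partners, the electronic distortion energy of partner B at B3LYP-D3(BJ)/def2-SVP in the gas phase, 6.5 kcal/mol, is smaller than that of partner A, 17.7 kcal/mol. On the orbital side, the gap from the HOMO of partner B to the LUMO of partner A at B3LYP-D3(BJ)/def2-SVP, 4.6 eV, is smaller than the gap from the HOMO of partner A to the LUMO of partner B at B3LYP-D3(BJ)/def2-SVP, 5.7 eV. The flow of charge can be followed too, and here the bond orders are of Wiberg's kind, in the IAO basis and the charges are IAO charges, at B3LYP-D3(BJ)/def2-SVP. By that count partner A has given up 0.08 e of charge at the transition state. The ring closure itself ends with a reaction energy in electronic energy between the minima at the two ends of the path at ωB97M-V/def2-TZVP//B3LYP-D3(BJ)/def2-SVP in the gas phase that comes to -36.8 kcal/mol. Counted from the complex, the computed climb is a 17.8 kcal/mol barrier in electronic energy above the complex of the two partners at ωB97M-V/def2-TZVP//B3LYP-D3(BJ)/def2-SVP in the gas phase. On that figure, the blind forecast of 19.0 kcal/mol for the barrier in electronic energy above the complex of the two partners at ωB97M-V/def2-TZVP//B3LYP-D3(BJ)/def2-SVP in the gas phase came out 1.2 kcal/mol too high, which counts as a hit.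

What remains is how far along the bonds are at the top. The bond orders say that C5-C1 stands at 38% of its change in bond order at the transition state, and N6-C3 stands at 28% of its change in bond order. The old bonds can be read the same way: the alkene keeps a C1-C3 bond order of 1.57, and the dipole has a C5-N2 bond order of 1.28 and an N2-N6 bond order of 2.26. Over both new bonds, the two forming bonds have made 33% of their change in bond order on average. As to the place of the saddle point on the path, the blind forecast that the transition state would be central does not hold: the saddle point is early.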